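`FC(F)[C:5]1=[CH:1][C:10](=[O:6])[C:3](=[O:7])[O:9]1`

Look at the groups on this five-membered ring with one oxygen in it. C5 carries the difluoromethyl group, is joined to the ring oxygen O9, and has a double bond to C1, which bears one hydrogen. C10 holds the carbonyl oxygen O6, and its neighbour C3 holds the carbonyl oxygen O7, so you have two carbonyl groups side by side, and C3 is also bonded to O9. Here is the reaction as drawn: `FC(F)[C:5]1=[CH:1][C:10](=[O:6])[C:3](=[O:7])[O:9]1>>FC(F)[C:5]([CH:1]=[C:10]=[O:6])=[O:9].[C-:3]#[O+:7]`. As drawn, from left to right, this step is a loss of carbon monoxide from a furan-2,3-dione to an alpha-oxoketene.

Which bonds change in the drawing? O9-C3 and C3-C10 break, and C3 leaves with O7 as carbon monoxide, with C3-O7 rising to a triple bond. On what stays behind, O9-C5 rises to a double bond, C1-C5 drops to a single bond, and C10-C1 rises to a double bond.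

What would you expect from the structures alone? The forecaster reasoned that the lone pairs of O9 would push electron density through C5 and C1 into the C10 carbonyl and loosen O9-C3. O9-C3 should lengthen first, with the departing carbon monoxide still held through C3-C10. The ketene unit on C1 and C10 would form in the same motion, and the path would run in one stage. The forecaster judged that the transition state would sit near the middle of the path. The forecaster reasoned that the barrier would be the price of forming a ketene while O9-C3 and C3-C10 break in one motion.

Now let us walk the path. The level is B3LYP-D3(BJ)/def2-SVP in the gas phase and the energies are given in electronic energy, unless something else is named; a barrier is counted from the minimum at the reactant end of the path. The bond orders are of Wiberg's kind, in the IAO basis and the charges are IAO charges.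

Where does the transition state lie? The transition state lies at 46% of the stretch of the path in which the bonds change. The blind forecast that the transition state would be central does not hold: judged by how far the bond changes have come, the transition state is late. Watch O9-C3 and C3-C10 there: 46% into the stretch of the path in which the bonds change, the electronic energy at B3LYP-D3(BJ)/def2-SVP in the gas phase stands at 23.9 kcal/mol above the minimum at the reactant end of the path; O9-C3 is 2.07 Å long (bond order 0.24), C3-C10 is 2.01 Å long (0.41). The climb comes out as a 23.9 kcal/mol barrier in electronic energy above the minimum at the reactant end of the path at B3LYP-D3(BJ)/def2-SVP in the gas phase. Beside it stands a 24.6 kcal/mol barrier in electronic energy above the minimum at the reactant end of the path at ωB97M-V/def2-TZVP//B3LYP-D3(BJ)/def2-SVP in the gas phase. On the height of the climb, the blind forecast of 32.0 kcal/mol for the barrier in electronic energy above the minimum at the reactant end of the path at B3LYP-D3(BJ)/def2-SVP in the gas phase lies 8.1 kcal/mol over the calculated value.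

Do O9-C3 and C3-C10 change together or one after the other? O9-C3 reaches half of its change at 24% of the stretch of the path in which the bonds change, and C3-C10 reaches half of its change at 45% of that stretch. At the transition state, C3-C10 is less advanced than O9-C3. The sequence: the blind forecast that O9-C3 would change before C3-C10 along the path holds: along the path O9-C3 changes before C3-C10. The forecast that the path would run in one stage holds: along the path the bonds change in one stage.

Now look again at O9-C3 and C3-C10: 76% into the stretch of the path in which the bonds change, the electronic energy at B3LYP-D3(BJ)/def2-SVP in the gas phase stands at 20.1 kcal/mol above the minimum at the reactant end of the path; O9-C3 is 2.34 Å long (bond order 0.10), C3-C10 is 2.40 Å long (0.13). At 76% of that stretch the path is not yet at its end: the energy there lies 6.6 kcal/mol above the minimum at the product end of the path. The calculation gives a reaction energy of 13.5 kcal/mol in electronic energy between the minima at the two ends of the path at B3LYP-D3(BJ)/def2-SVP in the gas phase.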